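The problem as set concerns `C=[C:4]([N:9]=[CH2:5])[O:2][CH2:8][CH3:6]>>[O:2]=[CH2:8].C=[C:4]=[N:9][CH2:5][CH3:6]`, in which the reactant `C=NC(=C)OCC` gives the two products `C=O` and `C=C=NCC`. How high is the barrier above the reactant, and what is the reaction energy? The answer is wanted in the following convention. Bond orders (Wiberg, IAO basis) and IAO charges are ours, at B3LYP-D3(BJ)/def2-SVP on the geometries of the RGD1 data set. The saddle point and the energies are that set's own: electronic energies at B3LYP-D3/TZVP in the gas phase, each side as the set optimised it, each molecule on its own. The set assigned the saddle point to this reaction with a trained classifier, and it reports no path followed from it at a DFT level.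

The solution begins with the drawn structures. In the reactant the methyl carbon C6 is bonded to C8, and C8 is bonded to O2, which is bonded to C4. In the products C6 is bonded to C5. The bond C6-C5 forms, while C8-C6 breaks and C4-O2 breaks. The reacting atoms C5, N9, C4, O2, C8 and C6 form a ring of six atoms at the transition state.

The forecaster reasoned that handing over a methyl carbon should be much harder than handing over a hydrogen, since that carbon would have to bind to two partners at once. The forecaster thought that an electrophilic C5 and a lone pair on O2 could ease the climb slightly. It reasoned that C6 should sit between C8 and C5 with both distances long, and that the forming contact should be as long as the breaking one or slightly longer.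

The question of height is answered by a barrier above the reactant that comes to 90.4 kcal/mol. On this quantity, the blind forecast of 88.0 kcal/mol for the barrier lies 2.4 kcal/mol under the calculated value. The balance of the two sides is a reaction energy of 19.3 kcal/mol. For the back reaction the data set implies a 71.1 kcal/mol reverse barrier above the separate products.

What remains is where C6 sits at the saddle point. The optimised structure has lengths of 2.00 Å for C6-C5 and 2.27 Å for C8-C6 and 1.56 Å for C4-O2 at the transition state. The guess that the forming C6-C5 contact would be at least as long as the breaking C8-C6 one did not hold. The forecast of 2.20 Å for C6-C5 is 0.20 Å longer than the calculated value. As to the breaking bond of the methyl carbon, the forecast of 2.15 Å for C8-C6 is 0.12 Å shorter than the calculated value and counts as a hit. How far each bond has changed is given by the bond orders: C6-C5 stands at 56% of its change in bond order, and C8-C6 stands at 68% of its change in bond order. For the carbon-oxygen bond, C4-O2 stands at 31% of its change in bond order.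

In short: a barrier of 90.4 kcal/mol above the reactant at B3LYP-D3/TZVP; a reaction energy of 19.3 kcal/mol at B3LYP-D3/TZVP.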